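`COc1ccc([C:2](=O)[O:3]/[C:5](C)=[N:9]/C)cc1>>COc1ccc([C:2](=O)[N:9](C)[C:5](C)=[O:3])cc1`

`C/[N:9]=[C:5](\C)[O:3][C:2](=O)c1ccc([N+](=O)[O-])cc1>>C[N:9]([C:5](C)=[O:3])[C:2](=O)c1ccc([N+](=O)[O-])cc1`

Taken from left to right as drawn, the one reaction is a Mumm rearrangement and so is the other.

Both reactions share one reacting core, and its atoms carry the same labels in each. On the left-hand side of the 4-methoxyphenyl member and of the 4-nitrophenyl member alike stands a single molecule in which the carbonyl carbon C2 is joined through the single-bonded oxygen O3 to C5. C5 bears a methyl group and is doubly bonded to N9, which carries a methyl group of its own. The right-hand side of each reaction is also a single molecule, made up of the same atoms: N9 stands between two carbonyl carbons, C2 and C5, and O3 is the carbonyl oxygen of C5. The right-hand side has the N9-C2 bond, which the left-hand side lacks, and the O3-C2 bond is gone. Between the two sides, C5-O3 rises to a double bond and C5-N9 drops to a single bond. The one group that is changed is the group on C2: a 4-methoxyphenyl group in the 4-methoxyphenyl member, a 4-nitrophenyl group in the 4-nitrophenyl member. On each side of both reactions this group is bonded directly to C2, an atom whose bonds change. Its methoxy or nitro substituent stands at the para position of the ring, away from the atoms whose bonds change.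

The same structures, those optimised at B3LYP-D3(BJ)/def2-SVP, are used at both levels; either member's reaction energy is a difference between the reactant and the product, each at its lowest located minimum: right-hand side less left-hand side; two reaction energies within 1.0 kcal/mol of each other are too close to call; otherwise the more negative one is named as the lower; neither the kind of energy nor the medium changes: each number is an electronic reaction energy in the gas phase. The 4-methoxyphenyl member has a reaction energy of -14.1 kcal/mol at M06-2X/def2-TZVP, the 4-nitrophenyl member one of -12.0 kcal/mol, so that the 4-methoxyphenyl member lies 2.1 kcal/mol lower. At ωB97M-V/def2-TZVP the reaction energy of the 4-methoxyphenyl member is -14.4 kcal/mol and that of the 4-nitrophenyl member -12.7 kcal/mol, so that the 4-methoxyphenyl member lies 1.7 kcal/mol lower. On paper, the 4-nitrophenyl member's reaction forwards and the 4-methoxyphenyl member's backwards add up to an exchange, whose energy is the 4-nitrophenyl member's reaction energy less the 4-methoxyphenyl member's. The step from M06-2X/def2-TZVP to ωB97M-V/def2-TZVP changes the reaction energy of the 4-methoxyphenyl member by -0.3 kcal/mol and that of the 4-nitrophenyl member by -0.7 kcal/mol; the difference reads +2.1 kcal/mol at M06-2X/def2-TZVP and +1.7 kcal/mol at ωB97M-V/def2-TZVP and so changes by 0.4 kcal/mol. The count for this class covers 136 pairs built from 109 reactions: the median shift of a reaction energy is 0.3 kcal/mol in size, the median change of a difference 0.2 kcal/mol; eight in ten differences change by 1.0 kcal/mol or less; a lower member can be named at M06-2X/def2-TZVP in 103 pairs: at ωB97M-V/def2-TZVP the same member is lower in 102, the other in none, and the call is too close in 1; that count includes this pair. For a pair of the class that was not counted, take the difference at ωB97M-V/def2-TZVP to be its value at M06-2X/def2-TZVP: within 1.0 kcal/mol of that value eight times out of ten; of the 103 ranked pairs the ranking survives in 102; single reaction energies are shifted more, but less than twice as much: 0.3 kcal/mol against 0.2 kcal/mol in the median; the counts compare one setting with the other and give no verdict on either level. Carried over unchanged, this pair's difference would be off by 0.4 kcal/mol, within the 1.0 kcal/mol allowed; at M06-2X/def2-TZVP as at ωB97M-V/def2-TZVP, the lower reaction energy belongs to the 4-methoxyphenyl member.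

How often such an estimate holds was counted on some computed cases of the class; for further cases it may hold less often.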